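Student: For the step `Clc1ccc([N:8]=[N+:1]=[N-:6])cc1.C[C:3]#[CH:4]>>C[c:3]1[n:6][n:1][n:8](-c2ccc(Cl)cc2)[cH:4]1`, how high is the barrier, how long are the two new bonds at the transition state, and how far along the path does that point lie?

Tutor: Begin with the first look at the structures: the forecaster thought that both molecules were unactivated. The step drawn here, read from left to right, is a 1,3-dipolar cycloaddition of an azide to an alkyne. Partner A is `[N-:6]=[N+:1]=[N:8]c1ccc(Cl)cc1`, which bears N1, N6 and N8, and partner B is `[CH:4]#[C:3]C`, which bears C3 and C4.

Let us read the drawing slowly before going on. N1 is the central nitrogen of the azide, bonded to both N8 and N6. N8 carries the chlorinated aryl ring, and N6 is the terminal nitrogen. C3 carries the methyl group, and C4 carries a hydrogen. Two bonds form, N8-C4 and N6-C3. The product is drawn with a five-membered ring.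

Now back to the forecaster's reasoning. The forecaster reasoned that the methyl group would donate only weakly. It thought that the para chlorine would withdraw only mildly. It expected no strong push-pull pairing of the frontier orbitals. The forecaster reasoned that the azide would pay for losing its linearity and that the alkyne would pay for bending. It assumed that these costs would come before bond formation paid anything back. The forecaster inferred its figure for the barrier from these costs.

The two bonds came next. The forecaster judged C4 to be the more accessible alkyne carbon and the nucleophilic end. It thought that C3 would be the electrophilic end. It mistook N6 for the nucleophilic terminus of the azide and N8 for the electrophilic one, whereas in an azide the substituted nitrogen is the nucleophilic end and the terminal nitrogen the electrophilic one. From that mistaken premise, the forecaster reasoned that N6-C3 would pair a nucleophilic terminus with an electrophilic carbon. It argued that the aryl group would get in the way at N8. The forecaster expected N6-C3 to be the shorter of the two at the saddle point and N8-C4 the longer. Last came the position of that point on the path. The forecaster thought that both forming bonds would stay long and that the azide and the alkyne would be only partly bent. It reasoned that a strongly exothermic reaction should reach its transition state early.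

Now for the energies. Here the level is ωB97M-V/def2-TZVP//B3LYP-D3(BJ)/def2-SVP in the gas phase, energies are told in electronic energy and a barrier is measured from the separated molecules, save where something else is named. On the geometries optimised at B3LYP-D3(BJ)/def2-SVP, the saddle point's and those of the minima on both sides, the barrier in electronic energy above the separated molecules in the gas phase comes to 15.1 kcal/mol at B3LYP-D3(BJ)/def2-SVP, 18.3 kcal/mol at B3LYP-D3(BJ)/def2-TZVP, 21.0 kcal/mol at M06-2X/6-311+G(d,p), 19.4 kcal/mol at ωB97X-D/def2-SVP and 20.9 kcal/mol at ωB97M-V/def2-TZVP. The blind forecast of 21.0 kcal/mol for the barrier in electronic energy above the separated molecules at ωB97M-V/def2-TZVP//B3LYP-D3(BJ)/def2-SVP in the gas phase came out 0.1 kcal/mol too high, which counts as a hit.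

What is that energy spent on? Bringing each molecule into its saddle-point shape is the natural place to look: the electronic distortion energy of partner A at B3LYP-D3(BJ)/def2-SVP in the gas phase, 19.7 kcal/mol, is larger than that of partner B, 7.9 kcal/mol. Once the distorted partners meet, the calculation has an electronic interaction energy of -12.6 kcal/mol between the two distorted partners at the transition state at B3LYP-D3(BJ)/def2-SVP in the gas phase. Over the whole step there is a -70.8 kcal/mol reaction energy between the separate, relaxed molecules of the two sides, in electronic energy at ωB97M-V/def2-TZVP//B3LYP-D3(BJ)/def2-SVP in the gas phase.

Next, the geometry of the saddle point, which has a single imaginary frequency of 408i cm-1. The path has a single stage. Take the bond at the aryl-bearing nitrogen: the optimised structure has an N8-C4 distance of 2.21 Å at the transition state. The forecast of 2.30 Å for N8-C4 came out 0.09 Å too long, which counts as a hit. At the methyl-bearing carbon, the new bond comes in with an N6-C3 distance of 2.15 Å. The forecast of 2.15 Å for N6-C3 came out exactly right, which counts as a hit. For comparison, the finished ring has an N8-C4 distance of 1.37 Å at the product end of the path and an N6-C3 distance of 1.37 Å.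

How far along is the saddle point, then? For that we need bond orders. By bond order is meant the Wiberg bond order in the IAO basis, by charge the IAO charge, at B3LYP-D3(BJ)/def2-SVP. The forming bonds stand at a bond order of 0.27 for N8-C4 at the transition state and a bond order of 0.31 for N6-C3. Within the two partners, N1-N6 and C4-C3 come in at a bond order of 2.11 for N1-N6 and a bond order of 2.53 for C4-C3. N8-C4 has made 22% of its change in bond order, and N6-C3 has made 23% of its change in bond order. On average the two forming bonds stand at 23% of their change in bond order. N6-C3 and N8-C4 are about equally far along at the transition state, with a synchronicity of 0.97 at the transition state. The blind forecast that the transition state would be early holds: this is an early transition state.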